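`C=C[N:2]=[N+:4]=[N-:8].CCC(=O)/[CH:9]=[CH:3]\C`

Reading the drawing first. N2 is the azide nitrogen that carries the vinyl group, and N8 is the bare terminal nitrogen at the other end of the chain through N4. On the alkene, C9 bears the ketone carbonyl with its ethyl chain, C3 bears a methyl group, and these two substituents sit cis across the C3-C9 double bond.

As drawn: `C=C[N:2]=[N+:4]=[N-:8].CCC(=O)/[CH:9]=[CH:3]\C>>C=C[N:2]1[N:4]=[N:8][C@H:9](C(=O)CC)[C@@H:3]1C`.

As drawn, from left to right, this step is a 1,3-dipolar cycloaddition of an azide to an alkene.

N2-C3 and N8-C9 form, while C3-C9 and N2-N4 each drop to a single bond. The product holds a five-membered ring of N2, N4, N8, C9 and C3.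

The forecaster reasoned that trading two pi bonds for two sigma bonds should release a great deal of energy. It thought the lost conjugation of the vinyl group with the azide would take back a portion of that, but it was probably mistaken to count this as a loss, since in the product the vinyl group stays conjugated with the same nitrogen chain through the lone pair of N2. The cis methyl and acyl groups should also cost some energy in the transition state and in the product. For the barrier, the forecaster expected the ketone to help by pulling down the empty orbital of the alkene. The vinyl group on N2 was thought to make the azide a little less reactive. The forecaster concluded that these two costs should partly offset the help from the ketone.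

Convention for these notes: what follows is electronic energy at ωB97M-V/def2-TZVP on geometries from B3LYP-D3(BJ)/def2-SVP in the gas phase, with each barrier counted from the separated molecules, wherever nothing else is named.

The saddle point comes with a barrier of 17.0 kcal/mol in electronic energy above the separated molecules at ωB97M-V/def2-TZVP//B3LYP-D3(BJ)/def2-SVP in the gas phase. For the climb itself, the blind forecast of 23.0 kcal/mol for the barrier in electronic energy above the separated molecules at ωB97M-V/def2-TZVP//B3LYP-D3(BJ)/def2-SVP in the gas phase lies 6.0 kcal/mol over the calculated value.

Now up the ladder of energies. Next comes a barrier of 18.1 kcal/mol in electronic energy with zero-point energy above the separated molecules at ωB97M-V/def2-TZVP//B3LYP-D3(BJ)/def2-SVP in the gas phase. Enthalpy brings a barrier of 17.6 kcal/mol in enthalpy above the separated molecules at ωB97M-V/def2-TZVP//B3LYP-D3(BJ)/def2-SVP in the gas phase.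

The free energy of activation is the free-energy gap between the saddle point and the starting state, the quantity that transition-state theory ties to the rate.

The harmonic treatment gives a barrier of 30.7 kcal/mol in free energy (harmonic, 1 atm) above the separated molecules at ωB97M-V/def2-TZVP//B3LYP-D3(BJ)/def2-SVP in the gas phase. The low-mode treatment brings a barrier of 31.5 kcal/mol in free energy (low modes after Grimme, 1 atm) above the separated molecules at ωB97M-V/def2-TZVP//B3LYP-D3(BJ)/def2-SVP in the gas phase. Changing the standard state gives a barrier of 28.8 kcal/mol in free energy (harmonic, 1 M) above the separated molecules at ωB97M-V/def2-TZVP//B3LYP-D3(BJ)/def2-SVP in the gas phase. Its low-mode partner is a barrier of 29.6 kcal/mol in free energy (low modes after Grimme, 1 M) above the separated molecules at ωB97M-V/def2-TZVP//B3LYP-D3(BJ)/def2-SVP in the gas phase.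

So far the count has run from the separated molecules. The other zero is the complex of the two partners, the minimum at the reactant end of the path.

Counted from the complex of the two partners the barrier in electronic energy at B3LYP-D3(BJ)/def2-SVP in the gas phase is 7.1 kcal/mol higher than counted from the separated molecules. One caution: in a basis of this size each partner borrows the other's basis functions once the two are close, which lowers the complex and the transition state by a few kcal/mol against the separated molecules (basis-set superposition).

Back to the convention of these notes. With the complex as zero, the calculation gives a barrier of 22.0 kcal/mol in electronic energy above the complex of the two partners at ωB97M-V/def2-TZVP//B3LYP-D3(BJ)/def2-SVP in the gas phase. The same minimum gives a barrier of 23.9 kcal/mol in free energy (low modes after Grimme, 1 atm) above the complex of the two partners at ωB97M-V/def2-TZVP//B3LYP-D3(BJ)/def2-SVP in the gas phase.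

Now where the step leads. The path has a reaction energy that comes to -21.2 kcal/mol in electronic energy between the minima at the two ends of the path at ωB97M-V/def2-TZVP//B3LYP-D3(BJ)/def2-SVP in the gas phase. The geometry level has a reaction energy that comes to -15.6 kcal/mol in electronic energy between the minima at the two ends of the path at B3LYP-D3(BJ)/def2-SVP in the gas phase. The two sides have a reaction energy that comes to -31.4 kcal/mol in electronic energy between the separate, relaxed molecules of the two sides at ωB97M-V/def2-TZVP//B3LYP-D3(BJ)/def2-SVP in the gas phase.

The final item is the overall balance: the blind forecast of -30.0 kcal/mol for the reaction energy in electronic energy between the separate, relaxed molecules of the two sides at ωB97M-V/def2-TZVP//B3LYP-D3(BJ)/def2-SVP in the gas phase lies 1.4 kcal/mol over the calculated value and counts as a hit.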